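`C1CC1[C:1](=[CH2:7])[CH2:5][CH2:2][C:3](C1CC1)=[CH2:8]`

Each of the two alkene carbons C1 and C3 carries a cyclopropyl group, a three-membered ring attached through one of its carbons: `C1CC1[C:1](=[CH2:7])[CH2:5][CH2:2][C:3](C1CC1)=[CH2:8]>>C1CC1[C:1]([CH2:7][CH2:8][C:3](C1CC1)=[CH2:2])=[CH2:5]`. The step drawn here, read from left to right, is a Cope rearrangement.

The reactant is an open chain of six carbons, running C7, C1, C5, C2, C3, C8, with a double bond at each end. C7 and C8 are the methylene ends of the chain, and each bears two hydrogens. C1 and C3 bear no hydrogen: each is bonded to its cyclopropyl group and to two carbons of the chain. C5 and C2 are the two methylene groups in the middle of the chain, and each bears two hydrogens. The chain can be read as two three-carbon units, C7, C1, C5 on one side and C8, C3, C2 on the other, each with a cyclopropyl group on its middle carbon and joined to the other by C5-C2.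

In this step C7-C8 forms between the two methylene ends, and C5-C2 breaks. C1-C5 rises to a double bond, and C2-C3 rises to a double bond. C7-C1 drops to a single bond, and C3-C8 drops to a single bond. At the saddle point the reacting atoms form a ring of six atoms, in the shape of a boat. Both three-membered rings stand unchanged on C1 and C3 on either side of the arrow. New in the product is the central bond C7-C8, with C5 and C2 now the methylene ends; without its labels the product is again `C=C(CCC(=C)C1CC1)C1CC1`.

Both barriers are electronic energies in the gas phase, counted from the reactant at its lowest located minimum, on geometries from B3LYP-D3(BJ)/def2-SVP. At B3LYP-D3(BJ)/def2-SVP this step's barrier is 39.0 kcal/mol, at B3LYP-D3(BJ)/def2-TZVP 38.5 kcal/mol: a move by -0.5 kcal/mol. Its class, 506 steps computed alike, has a median of -0.3 kcal/mol for that change, with eight of ten from -1.0 kcal/mol to +0.7 kcal/mol: this step lies inside that span. Between B3LYP-D3(BJ)/def2-SVP and B3LYP-D3(BJ)/def2-TZVP the class's median move is small, -0.3 kcal/mol: on a next step of this class computed alike it is the allowance that counts: 1.0 kcal/mol around the barrier at B3LYP-D3(BJ)/def2-SVP with the median added, as in eight of ten or more of these steps. This step's own sum, 38.7 kcal/mol, misses its barrier at B3LYP-D3(BJ)/def2-TZVP by 0.2 kcal/mol: within the allowance.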